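What could the forecaster see? Only the drawn structures, the list of bonds that change, the method and the medium. No energy, no geometry, no frequency. I start from the same place.

The reactant is `[NH2:1][NH:2][NH2:6]`, a chain of three nitrogens, N1, N2, N6. H1 sits on N1. H6 sits on N6. N1-H1 breaks. N6-H6 breaks. H1-H6 forms. The products are `[H][H]` and `[H]/[N:6]=[NH+:2]/[NH-:1]`, drawn with a positive formal charge on N2 and a negative one on N1. The reacting atoms close a ring of five atoms at the saddle point. That much is plain reading.

Now the forecast. The forecaster reasoned that a charge-separated product with no surroundings to steady it should lie high above the neutral chain. It reasoned that such a climb should put the transition state late, close to the product in its look. The forecaster argued that bringing the two hydrogens together across the nitrogen chain should be costly, and that one hydrogen should leave as a hydride and the other as a proton. It concluded that the barrier should be very high. The forecaster inferred that a late saddle point should carry an H1-H6 bond stretched only slightly beyond free dihydrogen. It thought that the loss of H6 from N6 should be the more advanced of the two cleavages, and that N6-H6 should be long.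

I go to the geometry. I take the new bond before anything else. The optimised saddle point has H1-H6 measuring 1.00 Å at the transition state, against H1-H6 measuring 0.76 Å at the product end of the path. The blind forecast of 0.95 Å for H1-H6 at the transition state was 0.05 Å too short, which counts as a hit.

Next the bond from N6 to its hydrogen. It starts as N6-H6 measuring 1.02 Å at the reactant end of the path, and the saddle point shows N6-H6 measuring 1.44 Å at the transition state. On this distance, the forecast of 1.50 Å for N6-H6 was 0.06 Å too long, which counts as a hit. For the two cleavages side by side, N6-H6 at the transition state, 1.44 Å, is shorter than N1-H1, 1.56 Å. By these lengths, the forecast that N6-H6 would be the more advanced cleavage does not hold.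

How far have the bonds come? I need a convention: by bond order is meant the Wiberg bond order in the IAO basis, by charge the IAO charge, at B3LYP-D3(BJ)/def2-SVP. In that measure, H1-H6 stands at 50% of its change in bond order at the transition state, and N1-H1 stands at 57% of its change in bond order. Also, N6-H6 stands at 53% of its change in bond order. Then on average the three forming and breaking bonds stand at 53% of their change in bond order. As to where the saddle point lies: the blind forecast that the transition state would be late does not hold: the saddle point is central.

One check on the motion itself. The saddle point has a single imaginary frequency of 1491i cm-1, and of the stretching of the three forming and breaking bonds in the imaginary mode, H1-H6 makes up 43%. Also, the path runs in one stage.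

The energy remains. The convention comes in now: barriers are counted from the minimum at the reactant end of the path; unless something else is named they are given in electronic energy, in the gas phase, at M06-2X/def2-TZVP//B3LYP-D3(BJ)/def2-SVP. Between the ends the calculation finds a 35.5 kcal/mol reaction energy in electronic energy between the minima at the two ends of the path at M06-2X/def2-TZVP//B3LYP-D3(BJ)/def2-SVP in the gas phase. The climb is a barrier in electronic energy above the minimum at the reactant end of the path at M06-2X/def2-TZVP//B3LYP-D3(BJ)/def2-SVP in the gas phase that comes to 68.8 kcal/mol. Its verdict stands here: the blind forecast of 88.0 kcal/mol for the barrier in electronic energy above the minimum at the reactant end of the path at M06-2X/def2-TZVP//B3LYP-D3(BJ)/def2-SVP in the gas phase was 19.2 kcal/mol too high.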